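Which groups sit on and next to the reacting atoms of `C[Se@:4](=[O:7])[CH2:6][CH2:3]CC#N>>C[Se:4][OH:7].N#CC[CH:3]=[CH2:6]`? As drawn, from left to right, this step is a selenoxide syn elimination.

Se4 carries three groups as drawn: a methyl group, the doubly bonded oxygen O7 and the methylene carbon C6. The reactant is drawn with a defined configuration at Se4 and with no formal charge on any atom. C6 bears two hydrogens and is joined to C3. C3 bears H3, a second hydrogen and a cyanomethyl group, in which one methylene carbon separates C3 from the cyano group. The reactant is an open chain and holds no ring.

Which bonds change? Two bonds break and one forms, a fourth gains in order, and a fifth drops in order. The H3-C3 bond breaks, and H3 is taken up by the oxygen on selenium in the new H3-O7 bond. The C6-Se4 bond breaks, which parts selenium from the carbon chain. C3-C6, a single bond in the reactant, rises to a double bond, and Se4-O7 drops from a double bond to a single bond. The methyl group on Se4, the cyanomethyl group on C3 and the cyano group itself take no part in these changes.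

What comes apart at the end of the step? There are two molecules. In `C[Se:4][OH:7]`, O7 now bears the former H3, and Se4 holds only the methyl group and O7. In `[CH2:6]=[CH:3]CC#N`, the new double bond joins a terminal methylene, C6, to C3, which now bears one hydrogen and the cyanomethyl group.

How high is the barrier to this step?

Both barriers are electronic energies in the gas phase, counted from the reactant at its lowest located minimum, on geometries from B3LYP-D3(BJ)/def2-SVP. +2.7 kcal/mol: by so much this step's barrier moves from B3LYP-D3(BJ)/def2-SVP, 19.9 kcal/mol, to B3LYP-D3(BJ)/def2-TZVP, 22.6 kcal/mol. Of its class 62 steps are computed alike: for them that move has a median of +2.6 kcal/mol, and eight of ten lie between +1.8 kcal/mol and +3.2 kcal/mol: this step lies inside that span. A next step of this class computed alike: its barrier at B3LYP-D3(BJ)/def2-SVP plus the class's median, give or take 0.8 kcal/mol, is what to expect at B3LYP-D3(BJ)/def2-TZVP: it held in eight of ten or more of these steps. For this step too the sum came within the allowance: 22.5 kcal/mol, 0.1 kcal/mol from its barrier at B3LYP-D3(BJ)/def2-TZVP; taken as it is, the barrier at B3LYP-D3(BJ)/def2-SVP misses that at B3LYP-D3(BJ)/def2-TZVP by 2.7 kcal/mol; this step is itself among the 62 steps counted.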